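On seeing `[Cl:1][c:3]1c(CCc2ccncc2)cc(OC[C@@H]2NCCC2)cn1.c1cc[c:2](cc1)[O-:7]>>[Cl-:1].C(Cc1[c:3](ncc(c1)OC[C@H]1CCCN1)[O:7][c:2]1ccccc1)c1ccncc1`, the forecaster thought of the ring and of the help it could give the incoming oxygen.

The change drawn is an attack of an anionic nucleophile at an aromatic carbon that bears a halogen. The substrate carries Cl1 on C3, and the phenoxide carries its negative charge on O7. C3-O7 forms and Cl1-C3 breaks. In the product O7 is bonded to both C2 and C3, and Cl1 is chloride.

How much help would the ring give? The forecaster reasoned that the ring nitrogen could take up negative charge from the attack at C3. It judged that nothing stronger would be there to help. It thought the ring alkoxy group would do little, mistaking its position for meta when it is para to C3.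

How close would the oxygen have to come? The forecaster reasoned that phenoxide would be a weak nucleophile with delocalised charge. That weakness should push the transition state towards the product, and the oxygen would have to come in close to C3.

What would happen to the chlorine? Chloride should be a fairly good leaving group. The forecaster pictured the Cl1-C3 bond stretched as charge flowed onto the chlorine.

What would determine the height of the barrier? In the gas phase the bare phenoxide should be strongly bound to the substrate, perhaps through a weak contact with the hydrogen on the pyrrolidine nitrogen. The forecaster reasoned that part of this binding would be given up at the transition state. It also thought that the concentrated charge on the oxygen would be spread out. Both effects should raise the barrier. Delocalisation onto the ring nitrogen and the chlorine should offset some of this.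

The geometries and energies were produced by OrbMol v2, a neural network potential. Throughout, gas-phase electronic energy is meant, measured from the two partners' complex.

What is the barrier? For this step the calculation finds a 29.8 kcal/mol barrier. The blind guess of 20.0 kcal/mol for the barrier turned out 9.8 kcal/mol too low. The step as a whole has a reaction energy that comes to -11.1 kcal/mol from one end of the path to the other, the products lying together as one complex. A single conformer and arrangement of the partners was followed, and a lower one is not ruled out.

What does the saddle point look like around C3? Charges and Wiberg bond orders are those of GFN2-xTB. The transition state has a C3-O7 bond order of 0.59 at the saddle point and a Cl1-C3 bond order of 0.80. Within the phenoxide part, the computed structure shows a C2-O7 bond order of 1.15.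

How close does the oxygen stand? The optimised saddle point has a C3-O7 length of 1.69 Å in the transition structure. The forecast of 1.85 Å for C3-O7 came out 0.16 Å too long. In the product the same bond appears with C3-O7 at 1.36 Å at the path's product end.

And the chlorine? The reactant has Cl1-C3 measuring 1.76 Å at the path's reactant end, and the saddle point has Cl1-C3 of length 1.87 Å at the saddle point. The forecast of 2.15 Å for Cl1-C3 ended up 0.28 Å too long. The potential approximates ωB97M-V in def2-TZVPD. The energy of the saddle point was lowered by three tenths of a kcal/mol, to match DFT on related steps.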